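`[CH3:1][c:4]1[c:2]([o:3]cn1)-[c:5]1[c:7](nc(C2=NOC[C@@H](N2)COc2ccc(cc2C)F)c[cH:9]1)[O:6]C`

The part that moves is the bond C5-C2, which joins a pyridine ring to a five-membered oxazole ring in `[CH3:1][c:4]1[c:2]([o:3]cn1)-[c:5]1[c:7](nc(C2=NOC[C@@H](N2)COc2ccc(cc2C)F)c[cH:9]1)[O:6]C`. The six-membered ring holding oxygen and nitrogen sits on the pyridine carbon opposite C5, with its aryl ether chain, and lies away from the moving bond. What happens here is the passage of two linked aromatic rings through a common plane. Of the four atoms beside the axis, C7 bears a methoxy group, C9 bears a hydrogen, C4 bears a methyl group and O3 is bare. At the transition state C7 faces O3 and C9 faces C4. Both energies and geometries were obtained with OrbMol v2, a neural network potential.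

The forecaster began with the flat form of this crossing, where O6 sat near O3 and the methyl group on C4 pressed against H9. It judged both contacts mild, reasoning that the outward splay of the bonds of the five-membered ring held its neighbours further from the other ring than a six-membered ring would. It turned the methyl of the methoxy group toward the pyridine nitrogen, away from the moving bond, which left only O6 to interact directly. Overlap between the electron-rich oxazole and the pyridine favoured flatness and partly offset these contacts, and this led it to a moderately twisted start. It took the crossing to be cheap, as flattening regained overlap while tightening both contacts, with the repulsion between the oxygen lone pairs as the main cost.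

The energies come first. Counting starts at the starting form, in gas-phase electronic energy. The calculation returns a climb of 2.6 kcal/mol to the saddle point. The barrier is that of one initial conformer. The guess of 2.5 kcal/mol for the barrier proved 0.1 kcal/mol too low. End minus start is 0.1 kcal/mol, too little to call one the lower.

The geometry comes next. The twist of one ring against the other goes from about 50° before the turn to 0° in the transition structure and to about 50° after the turn. The forecast of 40° for the twist at the start was about 10° too narrow. The forecast named the oxygen pair as its chief contact. On the edge where C7 faces O3, the closest contact at the saddle point is O6···O3 at 2.60 Å. The opposite edge comes next. Where C9 passes C4, H9···H1 closes to 2.22 Å at the saddle. The bond itself and the angle beside it complete the picture. C5-C2 is 1.46 Å at all three points. The angle C7-C5-C2 is 122° before the turn, 124° at the saddle point and 122° after the turn. The potential stands in for ωB97M-V in def2-TZVPD. A final remark in the forecast concerned the opposite edge. The passage with C7 facing C4 was not computed.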